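I start with what is drawn. The methyl member is `C[CH:9]([C:5](=O)O)/[CH:7]=[CH:1]\[CH3:4]`, the amino member is `N[CH:9]([C:5](=O)O)/[CH:7]=[CH:1]\[CH3:4]`. In both, C9 carries the carboxyl carbon C5, a hydrogen, the alkene carbon C7 and one further group. That further group is the only change: a methyl group in one, an amino group in the other. It sits directly on C9, an atom of a bond that breaks.

Now the step itself. H4 leaves C4 and goes to C5. C5-C9 breaks. The products are a diene and formic acid, `O=CO`. The reacting atoms form a ring of six atoms at the transition state.

What does the swap on C9 do to the barrier? Which bonds at the transition state feel it? I need energies now, and what follows is electronic energy at ωB97M-V/def2-TZVP on geometries from B3LYP-D3(BJ)/def2-SVP in the gas phase wherever nothing else is named, with each barrier counted from the minimum at the reactant end of the path. The calculation finds that from the methyl member to the amino member the barrier in electronic energy above the minimum at the reactant end of the path at ωB97M-V/def2-TZVP//B3LYP-D3(BJ)/def2-SVP in the gas phase goes down by 7.7 kcal/mol, from 67.6 kcal/mol to 59.9 kcal/mol.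

Next I go into the two transition states. The group stands on C9. The bond I ask about at once is the one from C9 to C5. How long is it in each member? Computed, C5-C9 at the transition state of the methyl member, 2.09 Å, is shorter than C9-C5 at the transition state of the amino member, 2.19 Å. How far has it changed? A word on the measure: the bond orders are of Wiberg's kind, in the IAO basis, at B3LYP-D3(BJ)/def2-SVP. On that measure, the share of its change in bond order that C5-C9 has made at the transition state of the methyl member, 60%, is smaller than the share of its change in bond order that C9-C5 has made at the transition state of the amino member, 66%.

Then the hydrogen. H4 travels from C4 to C5. I take the breaking bond C4-H4. In the optimised structures C4-H4 at the transition state of the amino member, 1.35 Å, is shorter than that bond at the transition state of the methyl member, 1.43 Å, and the share of its change in bond order that C4-H4 has made at the transition state of the amino member, 49%, is smaller than that at the transition state of the methyl member, 57%.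

Within each member, how evenly do the bonds change? For the methyl member, at the transition state of the methyl member, C5-H4, C4-H4 and C5-C9 are about equally far along. For the amino member, C4-H4 and C5-H4 are about equally far along at the transition state of the amino member. On the position along the path, the transition state is central in both members.

Where does the step end? For the two ends of the path, the reaction energy in electronic energy between the minima at the two ends of the path at ωB97M-V/def2-TZVP//B3LYP-D3(BJ)/def2-SVP in the gas phase for the methyl member, 25.6 kcal/mol, is higher than that for the amino member, 19.5 kcal/mol.

One bond is left, the new one, C5-H4. By bond order, the share of its change in bond order that C5-H4 has made at the transition state of the methyl member, 56%, is larger than that at the transition state of the amino member, 48%. By distance, C5-H4 at the transition state of the methyl member, 1.32 Å, is shorter than that bond at the transition state of the amino member, 1.40 Å. Does the C5-H4 distance go along with the barrier in this pair?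

In this pair the lower barrier in electronic energy above the minimum at the reactant end of the path at ωB97M-V/def2-TZVP//B3LYP-D3(BJ)/def2-SVP in the gas phase goes with the longer C5-H4 distance at the transition state.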